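Let us put the step on the board: `CS/C=[C:5](\[NH3+:2])[O-:6].[OH2:3]>>CS/C=[C:5](\[NH2:2])[OH:6].[OH2:3]`.

We begin with the bonds: H2-O3 forms, O6-H3 forms, H2-N2 breaks and O3-H3 breaks. N2 carries three hydrogens and a positive charge, O6 carries a negative charge, and both atoms are bonded to C5, which is doubly bonded to the carbon bearing the methylthio group. The water molecule with O3 gives H3 to O6 and takes H2 from N2. In the drawn product, both N2 and O6 are neutral: the nitrogen carries two hydrogens, O6 carries the former H3, and the water now holds H2 in place of H3.

The step drawn here, read from left to right, is a proton transfer step of an addition of a nitrogen nucleophile to a heterocumulene (the proton moves in the zwitterion over one relay molecule).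

How high is the barrier of this one saddle point? Which energy do we quote, and from which starting point do we count it? How far do those choices move the number?

We start with one convention: the level is ωB97M-V/def2-TZVP//B3LYP-D3(BJ)/ma-def2-SVP (with p functions on hydrogen) in a conductor-like polarizable continuum model of water and the energies are given in electronic energy, unless something else is named; a barrier is counted from the separated molecules; the geometries were optimised in that medium too. The calculation gives the saddle point a 6.2 kcal/mol barrier in electronic energy above the separated molecules at ωB97M-V/def2-TZVP//B3LYP-D3(BJ)/ma-def2-SVP (with p functions on hydrogen) in a conductor-like polarizable continuum model of water.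

Now we walk through the energies one term at a time. Zero-point energy is the vibrational energy that every molecule retains in its lowest state, even at absolute zero. Beside the first figure we write a 4.3 kcal/mol barrier in electronic energy with zero-point energy above the separated molecules at ωB97M-V/def2-TZVP//B3LYP-D3(BJ)/ma-def2-SVP (with p functions on hydrogen) in a conductor-like polarizable continuum model of water. The next line on the board is a 2.8 kcal/mol barrier in enthalpy above the separated molecules at ωB97M-V/def2-TZVP//B3LYP-D3(BJ)/ma-def2-SVP (with p functions on hydrogen) in a conductor-like polarizable continuum model of water. Then the computed saddle point carries a 13.7 kcal/mol barrier in free energy (harmonic, 1 atm) above the separated molecules at ωB97M-V/def2-TZVP//B3LYP-D3(BJ)/ma-def2-SVP (with p functions on hydrogen) in a conductor-like polarizable continuum model of water. Low modes get a separate treatment, and the calculation then arrives at a 14.1 kcal/mol barrier in free energy (low modes after Grimme, 1 atm) above the separated molecules at ωB97M-V/def2-TZVP//B3LYP-D3(BJ)/ma-def2-SVP (with p functions on hydrogen) in a conductor-like polarizable continuum model of water.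

Next we change the standard state. Our line for the harmonic treatment becomes an 11.8 kcal/mol barrier in free energy (harmonic, 1 M) above the separated molecules at ωB97M-V/def2-TZVP//B3LYP-D3(BJ)/ma-def2-SVP (with p functions on hydrogen) in a conductor-like polarizable continuum model of water. The other treatment of the low modes carries a 12.2 kcal/mol barrier in free energy (low modes after Grimme, 1 M) above the separated molecules at ωB97M-V/def2-TZVP//B3LYP-D3(BJ)/ma-def2-SVP (with p functions on hydrogen) in a conductor-like polarizable continuum model of water.

All of these count from the separated molecules. What if we start from the complex that the two partners form? The saddle point then carries a 12.4 kcal/mol barrier in electronic energy above the complex of the two partners at ωB97M-V/def2-TZVP//B3LYP-D3(BJ)/ma-def2-SVP (with p functions on hydrogen) in a conductor-like polarizable continuum model of water. For the last free-energy line with the harmonic treatment, the computed counterpart is a 9.7 kcal/mol barrier in free energy (harmonic, 1 M) above the complex of the two partners at ωB97M-V/def2-TZVP//B3LYP-D3(BJ)/ma-def2-SVP (with p functions on hydrogen) in a conductor-like polarizable continuum model of water.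

Where does the step lead? The step shows a -7.1 kcal/mol reaction energy in electronic energy between the minima at the two ends of the path at ωB97M-V/def2-TZVP//B3LYP-D3(BJ)/ma-def2-SVP (with p functions on hydrogen) in a conductor-like polarizable continuum model of water. The path has a -5.6 kcal/mol reaction energy in electronic energy between the minima at the two ends of the path at B3LYP-D3(BJ)/ma-def2-SVP (with p functions on hydrogen) in a conductor-like polarizable continuum model of water.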